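As drawn in `N#C[C:3]1=[CH:4][C@@H:7]2[C:5](c3ccccc3)=[CH:9][C@H:2]1[CH2:1][CH2:6]2>>N#C[c:3]1[cH:2][cH:9][c:5](-c2ccccc2)[cH:7][cH:4]1.[CH2:6]=[CH2:1]`, the cyano group sits on C3, next to the bridgehead C2, and the phenyl group sits on C5, next to the bridgehead C7. Each bridgehead carries one hydrogen and one end of the two-carbon bridge C1-C6. The ring double bonds are C3-C4 and C5-C9, and C9 and C4 bear one hydrogen each. The step drawn here, read from left to right, is a retro-Diels-Alder loss of an alkene from a bicyclooctadiene to an arene. On the product side C2-C1 and C7-C6 break, and C1-C6 rises to a double bond, so that the bridge leaves as ethylene. The ring left behind is a benzene ring, with the cyano and phenyl groups on opposite positions.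

From the structures one would expect the new aromatic ring to be the payoff of the step. The forecaster reasoned that the transition structure would have to pay for stretching two ordinary single bonds before the sextet was complete. It reasoned that the cyano and phenyl groups should ease the barrier because their ring carbons would already be partly aromatic. The forecaster argued that the aromatic ring and the extended conjugation would outweigh the two lost single bonds, and the step should run downhill.

Unless the sentence names something else, read every energy as electronic energy at ωB97M-V/def2-TZVP on geometries from B3LYP-D3(BJ)/def2-SVP in the gas phase and every barrier as measured from the reactant at its lowest located minimum. The calculation places the saddle point at a barrier of 36.0 kcal/mol at ωB97M-V/def2-TZVP//B3LYP-D3(BJ)/def2-SVP in the gas phase, in electronic energy, above the reactant at its lowest located minimum. The blind forecast of 38.0 kcal/mol for the barrier in electronic energy above the reactant at its lowest located minimum at ωB97M-V/def2-TZVP//B3LYP-D3(BJ)/def2-SVP in the gas phase came out 2.0 kcal/mol too high, which counts as a hit.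

The first correction is zero-point energy, which leaves a barrier of 33.1 kcal/mol at ωB97M-V/def2-TZVP//B3LYP-D3(BJ)/def2-SVP in the gas phase, in electronic energy with zero-point energy, above the reactant at its lowest located minimum. The enthalpy of activation is the heat content of the saddle point minus that of the reactant, with thermal motion and the pressure-volume term included on top of the zero-point energy. For this quantity the computed value is a barrier of 33.5 kcal/mol at ωB97M-V/def2-TZVP//B3LYP-D3(BJ)/def2-SVP in the gas phase, in enthalpy, above the reactant at its lowest located minimum. Free energy comes next, with a barrier of 32.9 kcal/mol at ωB97M-V/def2-TZVP//B3LYP-D3(BJ)/def2-SVP in the gas phase, in free energy (harmonic, 1 atm), above the reactant at its lowest located minimum. The treatment of the low modes gives a barrier of 32.9 kcal/mol at ωB97M-V/def2-TZVP//B3LYP-D3(BJ)/def2-SVP in the gas phase, in free energy (low modes after Grimme, 1 atm), above the reactant at its lowest located minimum. The standard state comes at the end of this series, with a barrier of 32.9 kcal/mol at ωB97M-V/def2-TZVP//B3LYP-D3(BJ)/def2-SVP in the gas phase, in free energy (low modes after Grimme, 1 M), above the reactant at its lowest located minimum.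

The path ends at a reaction energy of 0.8 kcal/mol at ωB97M-V/def2-TZVP//B3LYP-D3(BJ)/def2-SVP in the gas phase, in electronic energy, between the minima at the two ends of the path. The same two minima show a reaction energy of -2.9 kcal/mol at B3LYP-D3(BJ)/def2-SVP in the gas phase, in electronic energy, between the minima at the two ends of the path. Full separation brings a reaction energy of 3.8 kcal/mol at ωB97M-V/def2-TZVP//B3LYP-D3(BJ)/def2-SVP in the gas phase, in electronic energy, between the separate, relaxed molecules of the two sides. The blind forecast of -12.0 kcal/mol for the reaction energy in electronic energy between the separate, relaxed molecules of the two sides at ωB97M-V/def2-TZVP//B3LYP-D3(BJ)/def2-SVP in the gas phase came out 15.8 kcal/mol too low.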